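`CO[C:2](=[O:4])[N-:8][N+:1]#[C:9]c1ccc(C(F)(F)F)cc1>>CO[c:2]1[o:4][c:9](-c2ccc(C(F)(F)F)cc2)[n:1][n:8]1`

`COc1cccc([C:9]#[N+:1][N-:8][C:2](OC)=[O:4])c1>>COc1cccc(-[c:9]2[o:4][c:2](OC)[n:8][n:1]2)c1`

The two reactions shown share their class: either one, taken from left to right as drawn, is a ring closure of an N-acyl nitrile imine to a 1,3,4-oxadiazole.

Both reactions share one reacting chain. On each left-hand side, a carbonyl carbon, C2, bears the oxygen O4 and a methoxy group and is attached to N8. N8 carries a formal negative charge and is bonded to N1, which carries a formal positive charge. N1 is triple-bonded to C9, and C9 bears a substituted benzene ring. Each right-hand side is a neutral five-membered ring, an oxadiazole with two adjacent nitrogens. Its ring atoms, in sequence, are C2, O4, C9, N1 and N8.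

In both reactions, C9-O4 is the new bond, and it closes the ring. C2-O4 drops to a single bond and N8-C2 rises to a double bond. C9-N1, a triple bond on the left-hand side, is a double bond on the right-hand side. The two formal charges are gone.

The one change from member to member lies on the benzene ring attached at C9. The 4-(trifluoromethyl)phenyl member has a trifluoromethyl group para to that attachment, and the 3-methoxyphenyl member has a methoxy group meta to it. The substituted ring stands directly on C9, an atom whose bonds change, on both sides of each reaction. The varied group itself sits further off, separated from C9 by ring carbons.

Only the kind of energy changes; level and medium stay B3LYP-D3(BJ)/def2-SVP and the gas phase; lower means more negative or less positive, and a lower member is named only where the two differ by more than 1.0 kcal/mol; for both members the reaction energy is taken between the reactant and the product, each at its lowest located minimum, right-hand side less left-hand side; the structures of reactants and products were optimised once, at B3LYP-D3(BJ)/def2-SVP, and their harmonic frequencies come from that level too; in the free energies the temperature is 298.15 K and each molecule is an ideal gas at 1 atm.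

For the reaction energy in electronic energy the calculation returns -24.8 kcal/mol for the 4-(trifluoromethyl)phenyl member and -22.0 kcal/mol for the 3-methoxyphenyl member; the 4-(trifluoromethyl)phenyl member's reaction energy is the lower of the two, by 2.8 kcal/mol.

In free energy the reaction energy of the 4-(trifluoromethyl)phenyl member is -21.0 kcal/mol and that of the 3-methoxyphenyl member -18.3 kcal/mol; the two differ by 2.7 kcal/mol, with the 4-(trifluoromethyl)phenyl member the lower.

Run the 3-methoxyphenyl member's reaction forwards and the 4-(trifluoromethyl)phenyl member's backwards, on paper: the energy of that exchange is the 3-methoxyphenyl member's reaction energy less the 4-(trifluoromethyl)phenyl member's.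

The shifts from electronic energy to free energy are +3.8 kcal/mol (the 4-(trifluoromethyl)phenyl member) and +3.7 kcal/mol (the 3-methoxyphenyl member); the difference reads +2.8 kcal/mol in electronic energy and +2.7 kcal/mol in free energy and so changes by 0.1 kcal/mol.

Within the class (56 counted pairs from 53 reactions), signs aside, the median is 3.7 kcal/mol for a reaction energy's shift and 0.3 kcal/mol for a difference's change, and 0.7 kcal/mol bounds the change in eight pairs out of ten; for the 30 pairs that can be ranked in electronic energy, the ranking in free energy is the same in 29, reversed in none and too close to call in 1; this pair is part of that count.

If the pair is a new one of this class, take the difference as it stands in electronic energy and use that value in free energy: eight pairs out of ten stay within 0.7 kcal/mol; the lower member stays the lower in 29 of 30 pairs that can be ranked; for a single reaction energy the median shift is 3.7 kcal/mol, two times the difference's 0.3 kcal/mol or more; agreement between the two settings is counted; the accuracy of the harmonic treatment is a separate matter.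

This pair: a change of 0.1 kcal/mol in the difference, within the 0.7 kcal/mol that covers eight pairs in ten; the ranking is the same both times: the 4-(trifluoromethyl)phenyl member lies lower in electronic energy and in free energy.

How often such an estimate holds was counted on some computed cases of the class; for further cases it may hold less often.

On the same geometries the more reliable ωB97M-V/def2-TZVP gives electronic reaction energies of -34.9 kcal/mol for the 4-(trifluoromethyl)phenyl member and -30.6 kcal/mol for the 3-methoxyphenyl member.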